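Notes to self on the diazo ketone plus vinyl sulfide case, forecast against calculation.

On seeing the structures, the forecaster thought of a cycloaddition that would close both new bonds in one go. Before retelling the rest, the bookkeeping, which can be read straight off the drawings. The whole reaction is `CC(=O)[CH:8]=[N+:5]=[N-:3].CS/[CH:2]=[CH:9]/C>>CS[C@@H:2]1[C@H:8](C(C)=O)[N:5]=[N:3][C@H:9]1C`. For the names, partner A is `CC(=O)[CH:8]=[N+:5]=[N-:3]`, which bears N3, N5 and C8, and partner B is `C/[CH:9]=[CH:2]/SC`, which bears C2 and C9. C8 carries the acetyl group and is joined to N5, which is joined to the terminal N3. C2 carries the methylthio group and C9 carries a methyl group. C8-C2 forms and N3-C9 forms, so a ring closes, and in the drawn product `CS[C@H:2]1[C@H:9](C)[N:3]=[N:5][C@H:8]1C(C)=O` that ring has five members, with the two nitrogen atoms side by side in it. C2-C9 drops to a single bond, and C8-N5 drops to a single bond.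

Now the reasoning toward the barrier. The forecaster reasoned that the acetyl group would stay conjugated with the diazo unit and would bring down its empty orbital. It reasoned that the methylthio and methyl groups would push up the filled orbital of the alkene. The forecaster concluded that the main interaction would run from the alkene to the dipole, so a barrier of middling height was expected. Against that, the forecaster thought that substituents at both alkene ends would make the approach harder, and that C2 would be the more encumbered end.

Then the lengths. The forecaster argued that the carbon end of the dipole should have the greater orbital coefficient and should be the more nucleophilic end, so C8-C2 was expected to be the more developed of the two new bonds. The forecaster pictured N3-C9 trailing at a clearly greater distance.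

Then the look of the saddle point. The forecaster judged that both distances would still lie above their final values and that the alkene would be only partly pyramidalised, so the guess was a central transition state.

On to the computed geometry. The reacting atoms form a ring of five atoms at the saddle point, with the acetyl carbonyl group s-cis to the C8-N5 bond, and the path has a single stage. The optimised structure has C8-C2 at 2.29 Å at the transition state. The forecast of 2.22 Å for C8-C2 is 0.07 Å shorter than the calculated value and counts as a hit. For reference, this bond ends up as C8-C2 at 1.55 Å at the product end of the path. The other new bond appears as N3-C9 at 2.07 Å at the transition state. On that distance, the forecast of 2.58 Å for N3-C9 is 0.51 Å longer than the calculated value. Its end point is N3-C9 at 1.49 Å at the product end of the path.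

How far have the bonds come? A convention is needed for that: bond orders are Wiberg bond orders in the IAO basis and charges are IAO charges, at B3LYP-D3(BJ)/def2-SVP. For the carbon-carbon contact, C8-C2 has made 36% of its change in bond order at the transition state, and for the nitrogen-carbon contact, N3-C9 has made 42% of its change in bond order. The two bond orders side by side: the bond order of N3-C9 at the transition state, 0.41, is larger than that of C8-C2, 0.35. The forecast that C8-C2 would be the more developed new bond, with N3-C9 trailing, does not hold. The calculation also reports a synchronicity of 0.92 at the transition state. Worth noting for later that on average the two forming bonds stand at 39% of their change in bond order at the transition state. As to where the saddle point sits, the blind forecast that the transition state would be central does not hold: the transition state is early.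

What about the orbitals? In the calculation, the gap from the HOMO of partner B to the LUMO of partner A at B3LYP-D3(BJ)/def2-SVP, 3.6 eV, is smaller than the gap from the HOMO of partner A to the LUMO of partner B at B3LYP-D3(BJ)/def2-SVP, 7.3 eV. The charge flow is worth writing next to that: partner A has taken up 0.05 e of charge at the transition state.

Now the energies. The convention for them: barriers are counted from the complex of the two partners; unless something else is named they are given in electronic energy, in the gas phase, at M06-2X/def2-TZVP//B3LYP-D3(BJ)/def2-SVP. What does it cost to bend each partner into shape? Here the electronic distortion energy of partner A at B3LYP-D3(BJ)/def2-SVP in the gas phase, 28.3 kcal/mol, is larger than that of partner B, 12.6 kcal/mol. The decomposition closes as follows: the 28.3 kcal/mol of electronic energy to distort partner A, the 12.6 kcal/mol of electronic energy to distort partner B and the electronic interaction energy of -23.6 kcal/mol between them add up to the barrier of 17.3 kcal/mol in electronic energy above the separated molecules at B3LYP-D3(BJ)/def2-SVP in the gas phase. Across the whole step the computed profile has a reaction energy in electronic energy between the minima at the two ends of the path at M06-2X/def2-TZVP//B3LYP-D3(BJ)/def2-SVP in the gas phase that comes to -17.0 kcal/mol. The number to keep in mind for this pair is a barrier of 31.1 kcal/mol in electronic energy above the complex of the two partners at M06-2X/def2-TZVP//B3LYP-D3(BJ)/def2-SVP in the gas phase. The blind forecast of 17.0 kcal/mol for the barrier in electronic energy above the complex of the two partners at M06-2X/def2-TZVP//B3LYP-D3(BJ)/def2-SVP in the gas phase lies 14.1 kcal/mol under the calculated value.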